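Notes on one fork: the same two starting structures, `O=C1CC[N+:5](=[CH2:9])[N-:8]1` and `FC(F)(F)OC[C:4]#[CH:2]`, and two ways of joining them. The ring-bearing structure holds a five-membered ring with a carbonyl group and two ring methylene groups. In it, the methylene carbon C9 outside the ring is double-bonded to the ring nitrogen N5, which has the formal positive charge. The ring nitrogen N8 has the formal negative charge and stands next to the carbonyl carbon. The partner is a terminal alkyne: C2 has the hydrogen, and C4 has a methylene group linked through oxygen to the trifluoromethyl group.

C9 and N8 are the atoms that take up the new bonds, and the alkyne offers C2 and C4. That leaves two pairings. Path one, substituted carbon at carbon, is drawn as `O=C1CC[N+:5](=[CH2:9])[N-:8]1.FC(F)(F)OC[C:4]#[CH:2]>>O=C1CC[N:5]2[CH2:9][C:4](COC(F)(F)F)=[CH:2][N:8]12`: C9-C4 forms, N8-C2 forms, and the product is `O=C1CC[N:5]2[CH2:9][C:4](COC(F)(F)F)=[CH:2][N:8]12`. Path two, substituted carbon at nitrogen, pairs the atoms the other way: C9-C2 forms, N8-C4 forms, and the product is `O=C1CC[N:5]2[CH2:9][CH:2]=[C:4](COC(F)(F)F)[N:8]12`. Two bonds form on each path. C9-N5 drops to a single bond on both, and C2-C4 drops from a triple to a double bond. The two products differ in one thing: the side chain stands on the alkene carbon joined to C9 in one, and on the alkene carbon joined to N8 in the other.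

What is open? How high is the barrier on each path, and how far apart are the two? By bond order is meant the Wiberg bond order in the IAO basis, by charge the IAO charge, at B3LYP-D3(BJ)/def2-SVP. With that fixed, where do the two transition states stand on their paths, how evenly do the new bonds form, and how is charge spread over the reacting atoms?

Position along the path comes up front: the transition state is early in both paths.

Now the heights. Unless something else is named, an energy here is an electronic energy at ωB97M-V/def2-TZVP on geometries from B3LYP-D3(BJ)/def2-SVP in the gas phase and a barrier is counted from the separated molecules. Counted that way, the barrier in electronic energy above the separated molecules at ωB97M-V/def2-TZVP//B3LYP-D3(BJ)/def2-SVP in the gas phase on the substituted carbon at carbon path, 6.4 kcal/mol, and that on the substituted carbon at nitrogen path, 5.7 kcal/mol, are about the same. For the gap itself, the barrier in electronic energy above the separated molecules at ωB97M-V/def2-TZVP//B3LYP-D3(BJ)/def2-SVP in the gas phase of the substituted carbon at nitrogen path and that of the substituted carbon at carbon path lie 0.7 kcal/mol apart, which counts as about the same. The verdict on the pair: the substituted carbon at nitrogen path and the substituted carbon at carbon path lie too close to name a winner.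

And the two products, measured against the starting pair? The reaction energy in electronic energy between the separate, relaxed molecules of the two sides at ωB97M-V/def2-TZVP//B3LYP-D3(BJ)/def2-SVP in the gas phase on the substituted carbon at carbon path, -62.2 kcal/mol, and that on the substituted carbon at nitrogen path, -62.4 kcal/mol, are about the same.

Back to the transition states, one question at a time. Side by side, the two paths are about the same in the mean share of their change in bond order that the two forming bonds have made and the charge on C9, all at the transition state. What about the balance between the two new bonds on each path? The synchronicity at the transition state of the substituted carbon at carbon path, 0.96, is larger than that at the transition state of the substituted carbon at nitrogen path, 0.74. Looking at path one alone, at the transition state of the substituted carbon at carbon path, C9-C4 and N8-C2 are about equally far along.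

Then the charges on the reacting atoms. Path one shows N8 with a charge of -0.28 e at the transition state of the substituted carbon at carbon path, C4 with a charge of -0.13 e and C2 with a charge of -0.16 e. Path two shows N8 with a charge of -0.30 e at the transition state of the substituted carbon at nitrogen path, C4 with a charge of -0.01 e and C2 with a charge of -0.24 e.

One more pair of barriers to keep beside the earlier pair: the barrier in electronic energy above the separated molecules at B3LYP-D3(BJ)/def2-SVP in the gas phase on the substituted carbon at nitrogen path, -0.1 kcal/mol, is lower than that on the substituted carbon at carbon path, 1.5 kcal/mol.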